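`C/[N+:4]([CH2-:7])=[CH:9]/c1ccc(F)cc1.FC(F)(F)[CH:5]=[CH2:6]`

What changes in the cycloaddition of this ylide with the trifluoromethyl alkene when the group on C9 is acetyl in place of 4-fluorophenyl?

Let us begin with what the drawings show. The 4-fluorophenyl member is `C/[N+:4]([CH2-:7])=[CH:9]/c1ccc(F)cc1.FC(F)(F)[CH:5]=[CH2:6]>>C[N:4]1[CH2:7][C@H:5](C(F)(F)F)[CH2:6][C@H:9]1c1ccc(F)cc1`, and the acetyl member is `C/[N+:4]([CH2-:7])=[CH:9]/[C:3](C)=O.FC(F)(F)[CH:5]=[CH2:6]>>C[N:4]1[CH2:7][C@H:5](C(F)(F)F)[CH2:6][C@H:9]1[C:3](C)=O`. In each ylide N4 carries a methyl group and stands between C7, a methylene end, and C9, which carries the group that varies. In the alkene, C5 holds the trifluoromethyl group and C6 is a methylene end. Two bonds form, C9-C6 and C7-C5, and the product holds a ring of five atoms: N4, C7, C5, C6 and C9. The one change sits directly on C9, an atom that gains a bond; C7 lies two bonds away from it through N4.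

What could one foresee from these structures alone? The forecaster reasoned that the trifluoromethyl group would pull electron density out of the double bond. It reasoned that the reaction should then run mainly from the filled orbital of the ylide into the empty orbital of the alkene. The forecaster judged 4-fluorophenyl a mild conjugating group that would delocalize the ylide a little. It thought acetyl a much stronger acceptor that would stabilize the free dipole and lower its filled orbital. The forecaster concluded that the 4-fluorophenyl member should have the lower barrier, and that the acetyl member should lie above it by a definite gap.

Unless something else is named, an energy here is an electronic energy at ωB97M-V/def2-TZVP on geometries from B3LYP-D3(BJ)/def2-SVP in the gas phase and a barrier is counted from the separated molecules. On the order of the two members, the blind forecast that the 4-fluorophenyl member would have the lower barrier holds: the barrier in electronic energy above the separated molecules at ωB97M-V/def2-TZVP//B3LYP-D3(BJ)/def2-SVP in the gas phase for the acetyl member, 0.1 kcal/mol, is higher than that for the 4-fluorophenyl member, -4.4 kcal/mol. The blind forecast of 2.5 kcal/mol for the gap by which the 4-fluorophenyl member would lie below the other, both barriers taken in electronic energy above the separated molecules at ωB97M-V/def2-TZVP//B3LYP-D3(BJ)/def2-SVP in the gas phase, came out 2.0 kcal/mol too small, which counts as a hit.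

In the calculation, the barrier in electronic energy above the separated molecules at ωB97M-V/def2-TZVP//B3LYP-D3(BJ)/def2-SVP in the gas phase of the 4-fluorophenyl member lies 4.5 kcal/mol below that of the acetyl member. The geometries' own method offers a second view, in which the barrier in electronic energy above the separated molecules at B3LYP-D3(BJ)/def2-SVP in the gas phase for the 4-fluorophenyl member, -7.5 kcal/mol, is lower than that for the acetyl member, -4.4 kcal/mol.

Now look at each transition state in turn. Both are endo, and the acetyl member's is also s-cis. A note on terms comes here: bond orders are Wiberg bond orders in the IAO basis and charges are IAO charges, at B3LYP-D3(BJ)/def2-SVP.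

The varied group stands on C9. The bond to ask about next is C9-C6. In the optimised structures, C9-C6 at the transition state of the 4-fluorophenyl member, 2.46 Å, is longer than that bond at the transition state of the acetyl member, 2.41 Å. At the other end of the dipole stands C7-C5, and here C7-C5 at the transition state of the 4-fluorophenyl member, 2.47 Å, is longer than that bond at the transition state of the acetyl member, 2.32 Å. Inside each member, C7-C5 at the transition state of the acetyl member, 2.32 Å, is shorter than C9-C6, 2.41 Å, while C9-C6 at the transition state of the 4-fluorophenyl member, 2.46 Å, and C7-C5, 2.47 Å, are about the same. On bond progress, at the transition state of the acetyl member, C7-C5 and C9-C6 are about equally far along, and at the transition state of the 4-fluorophenyl member, C9-C6 and C7-C5 are about equally far along. The transition state is early in both members.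

Charges on the two ends of the ylide come next. On the carbon that carries the varied group, the charge on C9 at the transition state of the acetyl member, -0.18 e, is more negative than that at the transition state of the 4-fluorophenyl member, -0.14 e. At the methylene end, the charge on C7 at the transition state of the 4-fluorophenyl member, -0.26 e, is more negative than that at the transition state of the acetyl member, -0.20 e. On the alkene carbons, the two members are about the same in the charge on C6 and the charge on C5, all at the transition state.

Where does the step end? For the finished ring, the reaction energy in electronic energy between the separate, relaxed molecules of the two sides at ωB97M-V/def2-TZVP//B3LYP-D3(BJ)/def2-SVP in the gas phase for the 4-fluorophenyl member, -77.0 kcal/mol, is lower than that for the acetyl member, -59.1 kcal/mol.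

Now, in this pair, how does the barrier go with the C7-C5 distance at the transition state?

In this pair the lower barrier in electronic energy above the separated molecules at ωB97M-V/def2-TZVP//B3LYP-D3(BJ)/def2-SVP in the gas phase goes with the longer C7-C5 distance at the transition state.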